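On seeing the structures, the forecaster thought of two groups trading places across one carbon-carbon bond. The reactant is `CCC(C=O)CC` and the product is `CCC[C@@H](C)C=O`; with labels the step reads `CC[CH:5]([CH:4]=O)[CH2:2]C>>CC[CH2:5][C@@H:2](C)[CH:4]=O`. C5 carries the formyl carbon C4 in the reactant, and its neighbour C2 carries H2. In the product C4 is bonded to C2 and the former H2 to C5. Four bonds change: C5-C4 breaks, C2-H2 breaks, C2-C4 forms and C5-H2 forms. The reacting atoms make a ring of four atoms at the transition state.

The forecaster reasoned that both shifts would happen in a single event, with the formyl carbon and the hydrogen both bridging C2 and C5. It reasoned that the two aldehydes should be close in stability, so that neither side would pull on the transition state. The forecaster concluded that the transition state should therefore be central. The formyl carbon was expected to be about equally distant from C2 and C5, and each of these distances was expected to be stretched beyond a normal single bond. On the barrier the forecaster argued that two sigma bonds would have to be partly broken at once in a neutral, saturated framework. It thought that the carbonyl group and the alkyl groups would help, but that they could only trim the cost. The barrier was expected to be beyond the reach of heating.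

Bond orders (Wiberg, IAO basis) and IAO charges are ours, at B3LYP-D3(BJ)/def2-SVP on the geometries of the data set of Grambow, Pattanaik and Green, as is any energy named at that level. The saddle point and the energies at B97-D3/def2-mSVP are that set's own: electronic energies in the gas phase, each side as the set optimised it. The set checked that the motion of the imaginary mode fits the bonds that change, and it reports no path followed down from the saddle point.

The carbon-carbon distances are the place to look next. In the reactant the calculation gives C5-C4 measuring 1.52 Å in the reactant, and the product shows C2-C4 measuring 1.52 Å in the product. The saddle point has 1.27 Å for C5-H2 and 1.62 Å for C2-C4 and 1.31 Å for C2-H2 and 1.60 Å for C5-C4 at the transition state. In bond orders the same picture appears: the bond order of C5-H2 at the transition state, 0.46, is smaller than that of C2-C4, 0.76, and the bond order of C2-H2 at the transition state, 0.42, is smaller than that of C5-C4, 0.78. On how far each carbon-carbon bond has come: C2-C4 has made 77% of its change in bond order at the transition state, and C5-C4 has made 20% of its change in bond order. For the two bonds to hydrogen, C5-H2 has made 48% of its change in bond order, and C2-H2 has made 56% of its change in bond order. Over all of them, on average the four forming and breaking bonds stand at 50% of their change in bond order. The calculation also gives a synchronicity of 0.79 at the transition state and a single imaginary frequency of 960i cm-1. The hydrogen carries 0.12 e on H2 in the reactant and 0.25 e on H2 at the transition state.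

Now the energies. The calculation gives a barrier above the reactant that comes to 88.5 kcal/mol. The two aldehydes are separated by a reaction energy of 0.9 kcal/mol. For the way back the calculation gives a reverse barrier of 87.6 kcal/mol above the product.

On the position of the transition state: the blind forecast that the transition state would be central holds: the saddle point is central. On the forming carbon-carbon bond: the blind forecast of 1.98 Å for C2-C4 at the transition state is 0.36 Å longer than the calculated value. On the breaking one: the forecast of 1.98 Å for C5-C4 is 0.38 Å longer than the calculated value. On the barrier: the blind forecast of 70.0 kcal/mol for the barrier lies 18.5 kcal/mol under the calculated value.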